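`COC(=O)[N-:9][N+:7](C)=[CH2:3].FC(F)(F)C[C:4]#[CH:6]`

C4 of the alkyne `[CH:6]#[C:4]CC(F)(F)F` carries a methylene group, that methylene carries the trifluoromethyl group, and C6 at the end of the triple bond carries a hydrogen. In `C#CCOC(F)(F)F` an oxygen stands between the methylene and the trifluoromethyl group. Both members share the other reactant, `[CH2:3]=[N+:7](C)[N-:9]C(=O)OC`, in which N9 carries the ester group, N7 carries a methyl group and C3 is a methylene end.

The reaction as drawn for the trifluoromethyl member is `COC(=O)[N-:9][N+:7](C)=[CH2:3].FC(F)(F)C[C:4]#[CH:6]>>COC(=O)[N:9]1[N:7](C)[CH2:3][CH:6]=[C:4]1CC(F)(F)F`. Two bonds form, C3-C6 and N9-C4, C3-N7 drops to a single bond, and C4-C6 drops from a triple to a double bond. The product holds a five-membered ring. The one change is the oxygen, two bonds away from C4: it sits on no atom that gains a bond, and next to none.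

What does an oxygen at that distance do to the barrier? Unless something else is named, barriers are counted from the separated molecules and given in electronic energy, in the gas phase, at ωB97M-V/def2-TZVP//B3LYP-D3(BJ)/def2-SVP. Within that frame, going from the trifluoromethyl member to the trifluoromethoxy member lowers the barrier in electronic energy above the separated molecules at ωB97M-V/def2-TZVP//B3LYP-D3(BJ)/def2-SVP in the gas phase by 3.5 kcal/mol, from 6.5 kcal/mol to 3.0 kcal/mol.

Is the saddle point altered as well? The two optimised structures have C3-C6 at 2.26 Å and N9-C4 at 2.35 Å at the transition state of the trifluoromethyl member and C3-C6 at 2.21 Å and N9-C4 at 2.36 Å at the transition state of the trifluoromethoxy member.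

The side chain stands on C4. The next bond to ask about is N9-C4, and with it the charges on the reacting atoms. Charges are IAO charges and bond orders are Wiberg bond orders in the IAO basis, at B3LYP-D3(BJ)/def2-SVP. In the comparison, the two members are about the same in the N9-C4 distance, the charge on C3, the charge on N9, the charge on C6 and the charge on C4, all at the transition state.

What of C3-C6, at the other alkyne carbon? Here the calculation separates the pair: C3-C6 at the transition state of the trifluoromethyl member, 2.26 Å, is longer than that bond at the transition state of the trifluoromethoxy member, 2.21 Å.

Where on the path do these structures stand? The transition state is early in both members.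

Where does the step end? Once the ring has closed, the reaction energy in electronic energy between the separate, relaxed molecules of the two sides at ωB97M-V/def2-TZVP//B3LYP-D3(BJ)/def2-SVP in the gas phase for the trifluoromethoxy member, -70.5 kcal/mol, is lower than that for the trifluoromethyl member, -69.0 kcal/mol.

One question remains: how does the pair look at the level of the geometries? For the two saddle points, the barrier in electronic energy above the separated molecules at B3LYP-D3(BJ)/def2-SVP in the gas phase for the trifluoromethyl member, -0.1 kcal/mol, is higher than that for the trifluoromethoxy member, -2.2 kcal/mol.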